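`C[C:8](O)=[O:1].C=[CH:5]C`

To the forecaster, the two drawn molecules pointed to an addition of a vinylic carbon-hydrogen bond across a carbonyl group through a tight four-centre arrangement. The forecaster reasoned that such a small ring of reacting atoms would be costly to reach. It reasoned further that the hydrogen to be moved should be firmly bound, since it stands on an alkene carbon and not on an allylic one. The forecaster thought that the methyl group on C5 would help that carbon a little in reaching for C8, and it thought that the hydroxyl group on C8 would make this carbon a poorer target for attack. The forecaster argued that uncatalysed additions of water to a carbonyl group should already be expensive without a medium around them, and that a carbon-hydrogen bond in place of the oxygen-hydrogen bond of water would cost still more. A very high barrier was therefore expected. For the geometry, the forecaster pictured a stretched C5-H5 bond, with the hydrogen expected roughly midway on its way to O1. The new carbon-carbon contact was expected at a length that the forecaster thought typical of tight ring-forming additions. The forecaster judged that all changing bonds would stand about midway and that the reaction should be close to thermoneutral or somewhat exothermic, so the transition state was expected to be central.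

The structures themselves fix the bookkeeping. In the names used from here on, partner A is `C=[CH:5]C`, which bears C5 and H5, and partner B is `C[C:8](=[O:1])O`, which bears O1 and C8. The labelled reaction is `C[C:8](O)=[O:1].C=[CH:5]C>>C=[C:5](C)[C:8](C)(O)[OH:1]`. C8-C5 forms and O1-H5 forms, while C5-H5 breaks. The carbon-oxygen double bond C8-O1 drops to a single bond, and the double bond of the alkene stays where it was drawn. The product `C=[C:5](C)[C:8](C)(O)[OH:1]` carries two hydroxyl groups on C8. The reacting atoms C5, H5, O1 and C8 form a ring of four atoms at the transition state.

The geometry of the saddle point comes before any energy. For the new carbon-carbon contact the optimised structure has a C8-C5 distance of 2.07 Å at the transition state, against a C8-C5 distance of 1.54 Å at the product end of the path. On this distance, the blind forecast of 2.10 Å for C8-C5 at the transition state came out 0.03 Å too long, which counts as a hit. The bond that releases the hydrogen starts from a C5-H5 distance of 1.10 Å at the reactant end of the path and reaches a C5-H5 distance of 1.40 Å at the transition state. The forecast of 1.45 Å for C5-H5 came out 0.05 Å too long, which counts as a hit. On the other side of the hydrogen the calculation finds an O1-H5 distance of 1.27 Å, to be set against an O1-H5 distance of 0.97 Å at the product end of the path. The motion across the saddle point is marked by a single imaginary frequency of 2209i cm-1. Within that mode, C5-H5 makes up 55% of the stretching of the three forming and breaking bonds in the imaginary mode, and O1-H5 makes up 44% of the stretching of the three forming and breaking bonds in the imaginary mode.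

The cost of reaching this geometry is the next question, and a convention is needed for it: energies are given in electronic energy at M06-2X/def2-TZVP//B3LYP-D3(BJ)/def2-SVP in the gas phase, unless something else is named, and a barrier is counted from the separated molecules. Deforming the two molecules requires 32.6 kcal/mol of electronic energy to distort partner A into its transition-state shape at B3LYP-D3(BJ)/def2-SVP in the gas phase. The carboxylic acid requires 20.1 kcal/mol of electronic energy to distort partner B into its transition-state shape at B3LYP-D3(BJ)/def2-SVP in the gas phase. At the level of the geometry itself the climb comes out as a 73.9 kcal/mol barrier in electronic energy above the separated molecules at B3LYP-D3(BJ)/def2-SVP in the gas phase. The single-point energies yield a 76.1 kcal/mol barrier in electronic energy above the separated molecules at M06-2X/def2-TZVP//B3LYP-D3(BJ)/def2-SVP in the gas phase. Regarding this height, the blind forecast of 72.0 kcal/mol for the barrier in electronic energy above the separated molecules at M06-2X/def2-TZVP//B3LYP-D3(BJ)/def2-SVP in the gas phase came out 4.1 kcal/mol too low.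

What remains is how far each bond has come at the saddle point. Here by bond order is meant the Wiberg bond order in the IAO basis, by charge the IAO charge, at B3LYP-D3(BJ)/def2-SVP. For the bond to hydrogen on carbon, C5-H5 stands at 64% of its change in bond order at the transition state. For the two new bonds, C8-C5 stands at 39% of its change in bond order, and O1-H5 stands at 38% of its change in bond order. The carbonyl bond shows a bond order of 1.16 for C8-O1. In the mean, on average the three forming and breaking bonds stand at 47% of their change in bond order. As to the place of the saddle point along the path, the blind forecast that the transition state would be central holds: the transition state is central.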